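`Fc1ccc(S(=O)(=O)n2c3c([c:6](c2)[CH2:1][N:2]([CH2:4][c:3]2c(c(F)ccc2)F)[C:5](=[O:7])C(F)(F)F)cccc3)cc1`

I start at C5-N2, the bond that moves. I draw the whole molecule around it: `Fc1ccc(S(=O)(=O)n2c3c([c:6](c2)[CH2:1][N:2]([CH2:4][c:3]2c(c(F)ccc2)F)[C:5](=[O:7])C(F)(F)F)cccc3)cc1`. No bond forms or breaks: this is a rotation around the carbon-nitrogen bond of a tertiary amide. I walk outward from that bond and name what sits on each end. C5 carries O7 and a trifluoromethyl group. N2 carries C1 and C4, and both are methylene carbons. C1 leads to C6, a ring carbon of an indole. The indole nitrogen bears a sulfonyl group, and that sulfonyl group carries a fluorophenyl ring. C4 leads to C3, a carbon of a difluorophenyl ring, with its fluorines on adjacent ring positions. I see two arms on N2, then, each ending in an aromatic system. The neural network potential OrbMol v2 produced both geometries and energies. The start and the end are drawn alike, and the drawing gives me bonds, not shape. I list what it leaves open. Which arm faces O7 at each end? Where do the arms sit at the top? Does N2 stay flat or fold on the way up? Does C5-N2 stretch, and does C5-O7 change? Do the arms hold still while the bond turns? What does the passage cost, and do the ends come out level?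

I take O7 as my marker and follow the arms against it. The side of O7 is held by C1 at the outset and by C4 at the finish. The torsion angle O7-C5-N2-C1 runs from about 0° at the outset to -65° at the top and to about 180° at the finish. The torsion O7-C5-N2-C4 runs from about -175° through 65° at the top to about 0°. At the top C1 and C4 straddle the carbonyl plane and lean toward O7. I move my eye to the bonds at the centre. At the top C5-N2 is 1.42 Å; it is 1.35 Å at the outset and 1.35 Å at the finish. At the top C5-O7 stands at 1.20 Å; it is 1.21 Å at the outset and 1.21 Å at the finish. The angle sum at N2 is 360° at the outset, about 340° at the top and 360° at the finish. OrbMol v2 approximates ωB97M-V with def2-TZVPD. I go out along the arms, starting with the indole side. N2-C1 turns as well on the way. The torsion angle C5-N2-C1-C6 goes from about 140° at the outset to 88° at the top and to about 140° at the finish. I cross to the difluorophenyl side. The group joined through N2-C4 turns as well. At the top the torsion angle C5-N2-C4-C3 comes to 166°; it is about 115° at the outset and about 120° at the finish. I come to the energies. Counting starts at the starting minimum, in gas-phase electronic energy. I read a barrier of 16.0 kcal/mol for the passage. The path was followed from a single starting conformer. The end lies at 0.3 kcal/mol against the start, which counts as level. I keep my last thought for N2 and the other way past the top. Just one of the two paths over the top was followed.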